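What barrier do I quote for this step, and what do I allow for on the next one of its kind?

Let us begin with the drawing, `CO[C@H:6]1[C:1](=O)[CH:4]=[C:5]1C(=O)C(F)(F)F>>CO/[CH:6]=[C:5](\C(=O)C(F)(F)F)[CH:4]=[C:1]=O`, and with the groups at its reacting atoms: a methoxy group on C6, a trifluoroacetyl group on C5 and a carbonyl oxygen on C1.

The step drawn here, read from left to right, is an electrocyclic ring opening of a cyclobutenone to a vinylketene.

The reactant is a four-membered carbon ring, running C1, C4, C5, C6 and back to C1. C1 is the ring's ketone carbon. C4 bears one hydrogen and is joined to C5 by the ring double bond. C5 stands at the other end of that double bond and carries the trifluoroacetyl group, a carbonyl that bears a trifluoromethyl group. C6 is the saturated ring carbon: it bears a hydrogen beside its methoxy group, is a stereocentre as drawn, and is bonded to both C1 and C5.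

One bond breaks: C1-C6, the ring bond between the ketone carbon and the carbon with the methoxy group. No new bond forms between separate atoms, and the other three changes are changes of order. C1-C4 rises to a double bond, C5-C6 rises to a double bond, and C4-C5 drops to a single bond.

The product is an open chain. C1 now bears two double bonds, one to its oxygen and one to C4, and this is the new ketene unit. C6 now holds its hydrogen and methoxy group on a new double bond to C5, drawn with the methoxy and trifluoroacetyl groups on the same side.

Both barriers are electronic energies in the gas phase, counted from the reactant at its lowest located minimum, on geometries from B3LYP-D3(BJ)/def2-SVP. This step's barrier reads 18.3 kcal/mol at B3LYP-D3(BJ)/def2-SVP and 22.5 kcal/mol at ωB97M-V/def2-TZVP, a move by +4.2 kcal/mol. The 578 steps of its class computed alike show +3.4 kcal/mol in the median for that change, eight of ten between +2.4 kcal/mol and +4.4 kcal/mol: this step lies inside that span. What to allow for on a next step of this class computed alike: 1.0 kcal/mol around the barrier at B3LYP-D3(BJ)/def2-SVP with the class's median added, as in eight of ten or more of these steps. For this step too the sum came within the allowance: 21.7 kcal/mol, 0.8 kcal/mol from its barrier at ωB97M-V/def2-TZVP.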